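The question is which bonds change in the step `C[C@@:5]1(c2ccccn2)[CH:7]=[CH:2][O:9]1>>C/[C:5](c1ccccn1)=[CH:7]/[CH:2]=[O:9]` and how high its barrier is.

C5 carries a methyl group and a pyridyl group, the pyridine ring being bonded through the carbon next to its nitrogen. Its two remaining bonds go to C7 and O9, and it bears no hydrogen, so C5 is a stereocentre with four different substituents. C7 and C2 each bear one hydrogen and share the double bond of the ring, and O9 links C2 back to C5. The reactant `C[C@@]1(c2ccccn2)C=CO1` is therefore a four-membered ring of three carbons and one oxygen, with the methyl and pyridyl groups outside it.

Now the other side. The product `C/[C:5](=[CH:7]/[CH:2]=[O:9])c1ccccn1` is an open chain, and the pyridine ring is the only ring left in it. The chain runs from C5 through C7 and C2 to O9, with the methyl and pyridyl groups still on C5. C2 and O9 make up an aldehyde group, and C5 and C7 share a carbon-carbon double bond conjugated with it. As drawn, C2 stands trans to the methyl group across that double bond, which places it cis to the pyridyl group. C5 has three neighbours there and is no stereocentre.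

Setting the two drawings side by side gives the bond changes. O9-C5 breaks. O9-C2 rises to a double bond, C7-C5 rises to a double bond, and C2-C7 drops to a single bond. No new bond forms between atoms that were apart, and every bond of the ring changes in this one step. The reactant has one double bond outside the pyridine ring and the product has two, and the pair of electrons from the broken ring bond supplies the extra one. What remains is the height of the barrier to this ring opening.

No structure was relaxed in a solvent: each number there rests on single points at the gas-phase geometries and is set against the gas phase; energies are electronic, at B3LYP-D3(BJ)/def2-SVP, the barrier counted from the minimum at the reactant end of the path; 0.5 kcal/mol or less counts as about the same.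

For this ring opening the calculation finds a barrier of 21.9 kcal/mol in the gas phase.

For acetonitrile, the conductor-like model lowers the barrier by 2.3 kcal/mol; SMD lowers it by 2.0 kcal/mol.

For toluene, the conductor-like model lowers the barrier by 1.2 kcal/mol; SMD lowers it by 0.9 kcal/mol.

Acetonitrile leaves the barrier 1.1 kcal/mol below where toluene leaves it, both in the conductor-like model.

By charge is meant the IAO charge.

The labelled atoms are C5, C7, C2 and O9, the ring atoms of the reactant as drawn; at them O9-C5 breaks, O9-C2 and C7-C5 rise to double bonds, and C2-C7 drops to a single bond.

The labelled atoms bear 0.24 e more charge, whatever its sign, at the transition state than at the reactant end of the path.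

Take 100 steps computed alike whose labelled atoms bear over 0.10 e more charge, signs aside, at the transition state: acetonitrile in the conductor-like model lowers the barrier in 64 of them, leaves it about the same in 21 and raises it in 15; this step is among the 64 with the lower barrier; in SMD acetonitrile lowers this step's barrier.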